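On both sides of the step the same frame stays in place: the dimethylbenzoyl group on the piperidine nitrogen, the piperidine ring, the four-membered ring on its carbon, the benzyl group and the cyclopropyl ring all keep their bonds in `c1c(cccc1)[CH2:6][N:4]([CH:5]1CN(C1)C1CCN(CC1)C(c1c(C)cccc1C)=O)[C:3]([CH:1]1CC1)=[O:2]`. Reading the drawing, we take C3-N4 as the moving part. It joins the carbonyl carbon C3, which also carries O2 and the cyclopropyl carbon C1, to the nitrogen N4, which also carries the ring carbon C5 and the benzylic carbon C6. No bond forms or breaks: this is a rotation around the carbon-nitrogen bond of a tertiary amide. In the starting form C5 stands on the side of O2, and in the final form C6 does. The neural network potential OrbMol v2 yielded the energies and coordinates.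

The forecaster had the kind of step, the drawing and a short note on the start in view, and no number. The forecaster took C3-N4 for an ordinary tertiary amide link, whose turning broke the overlap of the nitrogen lone pair with the carbonyl, and began from the barrier such amides usually showed in the gas phase. The cyclopropyl ring on C3 seemed to lower that barrier a little by donating electron density into the carbonyl and easing its demand on the nitrogen, and the crowding of C5 and C6 in the planar form seemed partly relieved at the twisted saddle. The small four-membered ring kept C5 less bulky than an open branched carbon, so the forecaster granted that relief only a modest share. For the two ends, the forecaster reasoned that the bulkier group preferred to sit beside the small oxygen, away from the cyclopropyl ring, which made the starting form the better rotamer. In the final form the ring methine was pressed against the cyclopropyl group while the benzyl group gained only modest freedom, and the end was placed slightly above the start. At the saddle, the lost overlap and a pyramidalising nitrogen were taken to stretch the axis almost to a single-bond length.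

Now we turn to the calculation. Barriers start from the first minimum, as gas-phase electronic energy. It gives a climb of 19.0 kcal/mol to the saddle point. The path was followed from a single starting conformer. Counted from the start, the final form is 1.0 kcal/mol higher. On the board that leaves a return barrier of 18.0 kcal/mol. The forecast of 15.0 kcal/mol for the barrier was 4.0 kcal/mol too low. The forecast of 0.7 kcal/mol for the end minus the start ended up 0.3 kcal/mol too low. OrbMol v2 approximates ωB97M-V/def2-TZVPD.

Next we follow the geometry, starting at the moving bond. C3-N4 is 1.37 Å in the starting form, 1.44 Å at the top of the barrier and 1.37 Å in the final form. The sum of the three bond angles at N4 reads about 350° at the top of the barrier, against 360° in the starting form and 360° in the final form. Then we watch C5 and C6 swing past the carbonyl. The torsion angle O2-C3-N4-C5 reads 75° at the top of the barrier, against about -5° in the starting form and about 165° in the final form. The torsion angle O2-C3-N4-C6 reads -70° at the top of the barrier, against about 180° in the starting form and about -5° in the final form. At the top of the barrier C5 and C6 straddle the carbonyl plane and lean toward O2. We finish with the remaining bonds at C3. At the top of the barrier C3-C1 reads 1.48 Å; it is 1.50 Å in the starting form and 1.50 Å in the final form. In the starting form C3-O2 is 1.22 Å, at the top of the barrier 1.21 Å, in the final form 1.22 Å. For the axis at the transition state the guess stood at 1.45 Å, 0.01 Å too long. Only one of the two ways over the top was calculated.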